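Which bonds have to be made and broken, named by their atom labels, in `CC(C)(C)O[C:8](=[CH2:4])[CH-:6][N+:9]#[C:3]C>>CC(C)(C)O[C:8]1=[CH:6][N:9]=[C:3](C)[CH2:4]1`? C3-C4 is the one bond to be made. Every pair of atoms bonded on the left is still bonded on the right, so the count of bonds to be broken is zero.

The step drawn here, read from left to right, is a 1,5-electrocyclisation of a C-vinyl nitrile ylide.

What is the molecule on the left? It is an open chain: the methylene end C4 is double-bonded to C8, C8 is joined to C6, C6 is joined to N9, and N9 is triply bonded to C3. C6 bears a formal negative charge and N9 a formal positive charge.

What is the molecule on the right? It is a five-membered ring of four carbons and one nitrogen, with no formal charge on any atom. Its ring runs C3, C4, C8, C6, N9 and back to C3.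

How do the bonds of the chain differ in the ring? C8-C4 drops to a single bond. C6-C8 rises to a double bond. The carbon-nitrogen triple bond of the left side is a double bond on the right.

What sits at these atoms? C3 carries a methyl group, C8 a tert-butoxy group through its oxygen, C6 one hydrogen and C4 two hydrogens.

The geometries come from B3LYP-D3(BJ)/def2-SVP and stay the same at both levels; a reaction energy is the difference between the reactant and the product, each at its lowest located minimum; the energies are electronic, in the gas phase.

The reaction energy of this step is -44.6 kcal/mol at M06-2X/def2-TZVP, -48.4 kcal/mol at ωB97M-V/def2-TZVP; that is a shift of -3.8 kcal/mol.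

In this class, with 99 steps counted, shifts run from -4.2 kcal/mol to -3.2 kcal/mol in eight cases of ten, with a median of -3.9 kcal/mol; this step, one of those counted, lies inside that span.

For a further step in this class, the reaction energy at ωB97M-V/def2-TZVP is estimated as the one at M06-2X/def2-TZVP less 3.9 kcal/mol, with a margin of 0.7 kcal/mol, as far as that span reaches from the median; what the margin covers is the shift's spread among the counted steps, not the error of either level.

For this step the rule yields -44.6 kcal/mol less 3.9 kcal/mol, that is -48.5 kcal/mol; the calculation at ωB97M-V/def2-TZVP has -48.4 kcal/mol, 0.1 kcal/mol away, inside the margin.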